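`CC(=O)[N-:2][N+:7](C)=[CH2:6].Br[C:3]#[CH:9]`

Two bonds have to be made here: C6-C3 forms and N2-C9 forms. Nothing is drawn as broken outright. The starting materials are `CC(=O)[N-:2][N+:7](C)=[CH2:6]` and `Br[C:3]#[CH:9]`, and the ring they give is `CC(=O)[N:2]1[N:7](C)[CH2:6][C:3](Br)=[CH:9]1`.

Read the structures as drawn. In the acyl compound, N2 carries the formal negative charge and sits between the acetyl carbonyl and N7. N7 carries the formal positive charge, a methyl group, and a double bond to the methylene carbon C6. The three atoms N2, N7 and C6 are the piece that ends up in the ring. The other reactant is bromoacetylene: C3 bears the bromine, C9 bears the hydrogen, and a triple bond joins them. In the product C6 is attached to the bromine-bearing carbon C3, and N2 is attached to C9. That gives a five-membered ring made of two nitrogens and three carbons. Alongside the new bonds, C6-N7 drops to a single bond, and the alkyne bond C3-C9 is drawn as a double bond in the ring, with the bromine still on C3.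

That leaves several things open. How high is the climb? Where on the way does the top of it lie? Is there any stop between the reactants and the ring? And how do the two new bonds stand at each place along the way?

Two conventions are needed to follow the path. For the energies, barriers are counted from the complex of the two partners; unless something else is named they are given in electronic energy, in the gas phase, at B3LYP-D3(BJ)/def2-SVP. For the bonding, the bond orders are of Wiberg's kind, in the IAO basis and the charges are IAO charges.

Start at the reactant end and look at the two gaps that have to close, from the methylene carbon to the brominated carbon and from the charged nitrogen to the alkyne carbon that bears the hydrogen. In the calculation, at 1% of the stretch of the path in which the bonds change the electronic energy at B3LYP-D3(BJ)/def2-SVP in the gas phase is 6.9 kcal/mol above the complex of the two partners, with C6-C3 at 2.74 Å (bond order 0.06), N2-C9 at 2.53 Å (0.08).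

The next thing to ask is where the summit is. Along this path, the transition state lies at 28% of the stretch of the path in which the bonds change. In terms of bonding, judged by how far the bond changes have come, the transition state is early. As to a possible stop on the way, the path runs in one stage.

Now the two new bonds, each taken on its own scale of change. For the carbon-carbon bond, C6-C3 reaches half of its change at 44% of the stretch of the path in which the bonds change. For the nitrogen-carbon bond, N2-C9 reaches half of its change at 59% of that stretch.

Past the summit, look at the same two distances again on the product side, and at what the energy has become relative to the starting complex. The computed path shows that at 74% of the stretch of the path in which the bonds change the electronic energy at B3LYP-D3(BJ)/def2-SVP in the gas phase is 20.8 kcal/mol below the complex of the two partners, with C6-C3 at 1.61 Å (bond order 0.91), N2-C9 at 1.91 Å (0.72).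

What remains is the height of the climb itself. The optimised saddle point corresponds to a barrier in electronic energy above the complex of the two partners at B3LYP-D3(BJ)/def2-SVP in the gas phase that comes to 10.4 kcal/mol. A single-point energy on the same geometries yields a barrier in electronic energy above the complex of the two partners at ωB97M-V/def2-TZVP//B3LYP-D3(BJ)/def2-SVP in the gas phase that comes to 13.3 kcal/mol.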